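Question: for the rearrangement `[H]/[N:1]=[C:9](/N)[C:7](C)(N)[OH:4]>>C[C:7]1(N)[NH:1][C:9]1(N)[OH:4]`, describe how the bonds change along the computed path, locate the transition state and give the barrier.

Answer. The reactant `[H]/[N:1]=[C:9](/N)[C:7](C)(N)[OH:4]` has two neighbouring carbon atoms at its centre. C9 carries a double bond to the imine nitrogen N1, which bears one hydrogen, and an amino group. C7 carries a methyl group, an amino group and the hydroxyl oxygen O4. In the product `C[C:7]1(N)[NH:1][C:9]1(N)[OH:4]` the hydroxyl group stands on C9, and N1 is bonded to both carbons, so a three-membered ring of C7, N1 and C9 has closed. Reading the two drawings against each other gives the list of changes. C7-O4 breaks. C9-O4 forms. C7-N1 forms. C9-N1 drops to a single bond. The reacting atoms N1, C9, C7 and O4 make up a ring of four atoms at the transition state. The hydroxyl hydrogen stays on O4 throughout, and the hydrogen on N1 stays where it is.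

Three questions are open. Where on the path does the transition state lie? Does the ring closure at N1 go along with the shift of the hydroxyl group, or does one come after the other? How high is the barrier?

Two conventions come before any number. For the bonds, the bond orders are of Wiberg's kind, in the IAO basis. For the energies, barriers are counted from the minimum at the reactant end of the path; unless something else is named they are given in electronic energy, in the gas phase, at B3LYP-D3(BJ)/def2-SVP.

The place to look at on the way from the reactant end is the top of the path, and there the position of O4 between the two carbons and the distance from N1 to C7. The calculation gives that at 43% of the stretch of the path in which the bonds change the electronic energy at B3LYP-D3(BJ)/def2-SVP in the gas phase is 56.7 kcal/mol above the minimum at the reactant end of the path, with C7-N1 at 2.43 Å (bond order 0.12), C9-O4 at 1.68 Å (0.53), C7-O4 at 2.23 Å (0.16). This point is the transition state itself: the transition state comes at 43% of the stretch of the path in which the bonds change.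

What remains to be followed beyond the top is the closing of the three-membered ring, so the pair to watch next is N1 and C7, with a glance at where the hydroxyl oxygen now stands. According to the calculation, at 75% of the stretch of the path in which the bonds change the electronic energy at B3LYP-D3(BJ)/def2-SVP in the gas phase is 44.2 kcal/mol above the minimum at the reactant end of the path, with C7-N1 at 2.14 Å (bond order 0.46), C9-O4 at 1.42 Å (0.90), C7-O4 at 2.43 Å (0.04).

On the question of sequence, along the path C9-O4 changes before C7-N1. As to the shape of the whole course, the path runs in two stages through a single transition state, with no minimum between them.

The height is the last question. The calculation yields a barrier of 56.7 kcal/mol in electronic energy above the minimum at the reactant end of the path at B3LYP-D3(BJ)/def2-SVP in the gas phase. A single-point energy on the same geometries gives a barrier of 57.0 kcal/mol in electronic energy above the minimum at the reactant end of the path at ωB97M-V/def2-TZVP//B3LYP-D3(BJ)/def2-SVP in the gas phase.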